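I begin with the bonds, and I read them off the drawing: `CC(C)(C)[C:4]1=[CH:6][CH2:7][CH:3]=[CH:1][CH2:9]1>>CC(C)(C)[c:4]1[cH:6][cH:7][cH:3][cH:1][cH:9]1.[H][H]`. H7-H9 forms. H7-C7 breaks, and C9-H9 breaks. Both hydrogens leave the ring, and they leave as one molecule.

As drawn, from left to right, this step is a loss of dihydrogen from a cyclohexa-1,4-diene to an arene.

The ring has six atoms. C7 and C9 are its two saturated carbons, and each gives up one hydrogen. C4 bears the tert-butyl group. C4 and C6 share one drawn double bond, and C1 and C3 share the other. In the product, the six ring carbons belong to the arene.

Now I set out what is open. How high is the saddle point of this step? Is that one number or several? If several, what separates them? From which point does the count start? Where does the step end in energy?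

I fix my footing before I take any number: unless something else is named, an energy here is an electronic energy at ωB97M-V/def2-TZVP on geometries from B3LYP-D3(BJ)/def2-SVP in the gas phase, and a barrier is counted from the reactant at its lowest located minimum. I start with the bare electronic energy, and the step has a 48.4 kcal/mol barrier in electronic energy above the reactant at its lowest located minimum at ωB97M-V/def2-TZVP//B3LYP-D3(BJ)/def2-SVP in the gas phase.

Next I add the zero-point term. The step then carries a 43.8 kcal/mol barrier in electronic energy with zero-point energy above the reactant at its lowest located minimum at ωB97M-V/def2-TZVP//B3LYP-D3(BJ)/def2-SVP in the gas phase. Enthalpy is the next kind of energy. For it I write down a 43.2 kcal/mol barrier in enthalpy above the reactant at its lowest located minimum at ωB97M-V/def2-TZVP//B3LYP-D3(BJ)/def2-SVP in the gas phase.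

The free energy of activation is the gap in Gibbs energy between the transition state and the reactant. I take the plain treatment of the vibrations and get a 44.9 kcal/mol barrier in free energy (harmonic, 1 atm) above the reactant at its lowest located minimum at ωB97M-V/def2-TZVP//B3LYP-D3(BJ)/def2-SVP in the gas phase. And the size of that move from the bare energy? Going from electronic energy to free energy (harmonic, 1 atm) at B3LYP-D3(BJ)/def2-SVP in the gas phase lowers the barrier, counted from the reactant at its lowest located minimum, by 3.4 kcal/mol.

The low modes are a further choice. With their treatment changed, I get a 44.5 kcal/mol barrier in free energy (low modes after Grimme, 1 atm) above the reactant at its lowest located minimum at ωB97M-V/def2-TZVP//B3LYP-D3(BJ)/def2-SVP in the gas phase.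

The standard state is the remaining choice. I go back to the plain treatment and find a 44.9 kcal/mol barrier in free energy (harmonic, 1 M) above the reactant at its lowest located minimum at ωB97M-V/def2-TZVP//B3LYP-D3(BJ)/def2-SVP in the gas phase. With the low modes treated as before, I find a 44.5 kcal/mol barrier in free energy (low modes after Grimme, 1 M) above the reactant at its lowest located minimum at ωB97M-V/def2-TZVP//B3LYP-D3(BJ)/def2-SVP in the gas phase.

From where do I count? One molecule goes in, so there is no complex of two partners to count from. Two starting points remain, and I have used one of them so far. I move to that second zero. From there I write down a 48.4 kcal/mol barrier in electronic energy above the minimum at the reactant end of the path at ωB97M-V/def2-TZVP//B3LYP-D3(BJ)/def2-SVP in the gas phase.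

Now I turn to where the step leads.

I find a reaction energy in electronic energy between the minima at the two ends of the path at B3LYP-D3(BJ)/def2-SVP in the gas phase that comes to -3.1 kcal/mol.

The step shows a reaction energy in electronic energy between the minima at the two ends of the path at ωB97M-V/def2-TZVP//B3LYP-D3(BJ)/def2-SVP in the gas phase that comes to -0.6 kcal/mol.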